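The bonds to make and break can be read straight off `CO[c:7]1[cH:9][cH:1]o[cH:3]1.Clc1cccc(C[CH:2]=[O:6])c1>>CO[C:7]1=[CH:9][C@H:1]2O[C@@H:3]1[O:6][C@H:2]2Cc1cccc(Cl)c1`: C1-C2 and C3-O6 form, and nothing breaks outright. C2-O6 drops to a single bond, C1-C9 and C7-C3 each drop to a single bond, and C9-C7 rises to a double bond.

Look at the partners. The furan `CO[c:7]1[cH:9][cH:1]o[cH:3]1` carries its methoxy group on C7. C3 sits between C7 and the ring oxygen, and C1 sits between C9 and the ring oxygen. Those two ring carbons are the ends that take up the new bonds. The aldehyde `Clc1cccc(C[CH:2]=[O:6])c1` brings C2 and O6, with a methylene group joining C2 to the chlorinated benzene ring.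

The aldehyde can go on either way round. The pairing above goes by the name para. In the meta pairing, drawn as `CO[c:7]1[cH:9][cH:1]o[cH:3]1.Clc1cccc(C[CH:2]=[O:6])c1>>CO[C:7]1=[CH:9][C@@H:1]2O[C@H:3]1[C@H:2](Cc1cccc(Cl)c1)[O:6]2`, C3-C2 and C1-O6 form. Each pairing then comes under two names, endo and exo. Inside a pairing the new bonds are identical, and the products differ at their stereocentres: `COC1=C[C@H]2O[C@@H](Cc3cccc(Cl)c3)[C@@H]1O2` is the endo meta product and `COC1=C[C@@H]2O[C@@H](Cc3cccc(Cl)c3)[C@H]1O2` the exo meta product, `COC1=C[C@H]2O[C@@H]1O[C@H]2Cc1cccc(Cl)c1` the endo para product and `COC1=C[C@H]2O[C@@H]1O[C@@H]2Cc1cccc(Cl)c1` the exo para product. Four paths stand side by side: endo para, endo meta, exo meta and exo para.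

What a chemist wants to know is plain. Does the pairing of ends matter to the barrier, does the endo or exo name matter, and by how much? Inside each path, which of the two new bonds has come further at the transition state?

Start with the geometry. In each transition state the reacting atoms form a ring of six atoms. To say how far a bond has come, one convention is needed: the bond orders are of Wiberg's kind, in the IAO basis, at B3LYP-D3(BJ)/def2-SVP. The endo para path shows C1-C2 at 1.83 Å and C3-O6 at 2.05 Å at the transition state of the endo para path, and on average the two forming bonds stand at 52% of their change in bond order. The endo meta path has C3-C2 at 1.85 Å and C1-O6 at 2.07 Å at the transition state of the endo meta path, and on average the two forming bonds stand at 50% of their change in bond order. The exo meta path has C3-C2 at 1.80 Å and C1-O6 at 2.06 Å at the transition state of the exo meta path, and on average the two forming bonds stand at 54% of their change in bond order. The exo para path has C1-C2 at 1.84 Å and C3-O6 at 2.06 Å at the transition state of the exo para path, and on average the two forming bonds stand at 52% of their change in bond order.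

With the geometries laid out, the energies come next: unless the sentence names something else, read every energy as electronic energy at ωB97M-V/def2-TZVP on geometries from B3LYP-D3(BJ)/def2-SVP in the gas phase and every barrier as measured from the separated molecules. Taking the four paths at once, in rising order of the barrier in electronic energy above the separated molecules at ωB97M-V/def2-TZVP//B3LYP-D3(BJ)/def2-SVP in the gas phase: the endo meta path, 17.6 kcal/mol, and the exo meta path, 17.7 kcal/mol, about the same; the endo para path, 22.0 kcal/mol; the exo para path, 24.1 kcal/mol.

For the meta pairing, the barrier in electronic energy above the separated molecules at ωB97M-V/def2-TZVP//B3LYP-D3(BJ)/def2-SVP in the gas phase of the endo meta path and that of the exo meta path lie 0.1 kcal/mol apart, which counts as about the same. Between those two paths, the endo meta path and the exo meta path lie too close to name a winner. Turning to the endo para path, the barrier in electronic energy above the separated molecules at ωB97M-V/def2-TZVP//B3LYP-D3(BJ)/def2-SVP in the gas phase of the endo meta path lies 4.4 kcal/mol below that of the endo para path. For the exo para path, the barrier in electronic energy above the separated molecules at ωB97M-V/def2-TZVP//B3LYP-D3(BJ)/def2-SVP in the gas phase of the endo meta path lies 6.5 kcal/mol below that of the exo para path.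

Now back to the two new bonds in each transition state. For the para pairing, C1-C2 is further along than C3-O6 at the transition state of the endo para path, and at the transition state of the exo para path, C3-O6 is less advanced than C1-C2. For the meta pairing, at the transition state of the endo meta path, C3-C2 is further along than C1-O6, and C3-C2 is further along than C1-O6 at the transition state of the exo meta path.

How evenly are the two bonds being made? The endo side comes to a synchronicity of 0.73 at the transition state of the endo para path and a synchronicity of 0.72 at the transition state of the endo meta path. The exo side comes to a synchronicity of 0.71 at the transition state of the exo meta path and a synchronicity of 0.74 at the transition state of the exo para path. And where along the path does each saddle point stand? The transition state is central in all four paths.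

How do the products compare with the starting molecules? In rising order of the reaction energy in electronic energy between the separate, relaxed molecules of the two sides at ωB97M-V/def2-TZVP//B3LYP-D3(BJ)/def2-SVP in the gas phase: the endo meta path, -6.5 kcal/mol, and the exo meta path, -6.2 kcal/mol, and the exo para path, -5.8 kcal/mol, about the same; the endo para path, -4.4 kcal/mol.

For a second reading of the meta pair, the calculation comes to a 15.0 kcal/mol barrier in electronic energy above the separated molecules at B3LYP-D3(BJ)/def2-SVP in the gas phase on the endo meta path. Beside it stands a 16.4 kcal/mol barrier in electronic energy above the separated molecules at B3LYP-D3(BJ)/def2-SVP in the gas phase on the exo meta path.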